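`C[C@@H:2]1[CH:8]=[C:7](Br)[CH2:3][C:9](=O)[O:4]1`

Which bonds have to be made and broken around C3, C9, C2 and O4 as you read this reaction from left to right: `C[C@@H:2]1[CH:8]=[C:7](Br)[CH2:3][C:9](=O)[O:4]1>>C/[CH:2]=[CH:8]\[C:7](Br)=[CH2:3].O=[C:9]=[O:4]`? The step drawn here, read from left to right, is a retro-hetero-Diels-Alder loss of carbon dioxide from a 3,6-dihydro-2-pyranone to a diene.

Start with the reactant, `C[C@@H:2]1[CH:8]=[C:7](Br)[CH2:3][C:9](=O)[O:4]1`. What sort of molecule is it? It is a six-membered ring holding one oxygen, and you can walk it as C2, C8, C7, C3, C9, O4 and back to C2. C9 is a carbonyl carbon: it carries an oxygen outside the ring and is bonded to the ring oxygen O4 and to C3. C3 is a methylene carbon between C9 and C7. C7 and C8 share the ring's carbon-carbon double bond; C7 bears the bromine and C8 a hydrogen. C2 is the stereocentre, bearing a methyl group and a hydrogen and linking C8 to O4.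

Now the changes. Two bonds break: C3-C9 and C2-O4. Which bonds form between atoms that were apart? None: each pair of atoms that changes is already bonded in the reactant, and all six ring bonds take part. C3-C7 rises to a double bond, C8-C2 rises to a double bond, and O4-C9 rises to a double bond, while C7-C8 drops to a single bond.

What do you have at the end? C9 and its two oxygens form `O=C=O`. The rest is the open chain `[CH2:3]=[C:7](Br)/[CH:8]=[CH:2]\C`, a diene with a methylene end at C3, the bromine on C7, and a new C8-C2 double bond, drawn with the methyl group and C7 cis.

The geometries come from B3LYP-D3(BJ)/def2-SVP; the barriers, electronic energies in the gas phase, count from the reactant at its lowest located minimum. The barrier of this step: 42.5 kcal/mol at B3LYP-D3(BJ)/def2-SVP; 39.8 kcal/mol at B3LYP-D3(BJ)/def2-TZVP; the move, -2.7 kcal/mol. The class's own record, 476 steps computed alike: a median move of -2.9 kcal/mol, eight of ten from -3.5 kcal/mol to -2.3 kcal/mol: this step lies inside that span. The barrier at B3LYP-D3(BJ)/def2-SVP with the class's median added came within 0.6 kcal/mol of the barrier at B3LYP-D3(BJ)/def2-TZVP in eight of ten or more of these steps: allow for as much on a next step of the class. This step's own sum, 39.6 kcal/mol, misses its barrier at B3LYP-D3(BJ)/def2-TZVP by 0.2 kcal/mol: within the allowance. B3LYP-D3(BJ)/def2-TZVP puts this step's barrier too low: on the same geometries ωB97M-V/def2-TZVP gives 49.1 kcal/mol.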